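Begin with what the drawing settles. In `N#CC[N:8]=[N+:3]=[N-:4].Fc1cc(F)cc(C[C:2]#[CH:9])c1>>N#CC[n:8]1[n:3][n:4][cH:9][c:2]1Cc1cc(F)cc(F)c1` N8 of the azide carries a cyanomethyl group, C2 of the alkyne carries a benzyl arm with two fluorines on its ring, and C9 carries hydrogen. The second reaction, `CC(C)[N:8]=[N+:3]=[N-:4].Fc1cc(F)cc(C[C:2]#[CH:9])c1>>CC(C)[n:8]1[n:3][n:4][cH:9][c:2]1Cc1cc(F)cc(F)c1`, has an isopropyl group on N8 and differs from the first in that group alone. Two bonds form in each, N8-C2 and N4-C9, and the varied group stands on N8, an atom that gains a bond. What has to be known is whether this one group alters the barrier, and by how much.

The forecaster reasoned that the cyanomethyl group would pull down the frontier orbitals of the azide by induction through the methylene. It expected those lowered orbitals to tighten the interaction with the alkyne in the transition state. The isopropyl group was expected to act as a weak donor and to raise those orbitals slightly. Its branch should also sit close to the substituted carbon C2. The forecaster concluded that the cyanomethyl member would have the lower barrier and that the gap would be moderate.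

Energies are given in electronic energy at ωB97M-V/def2-TZVP//B3LYP-D3(BJ)/def2-SVP in the gas phase and a barrier is counted from the separated molecules, unless something else is named. The blind forecast that the cyanomethyl member would have the lower barrier holds: the barrier in electronic energy above the separated molecules at ωB97M-V/def2-TZVP//B3LYP-D3(BJ)/def2-SVP in the gas phase for the isopropyl member, 17.7 kcal/mol, is higher than that for the cyanomethyl member, 16.5 kcal/mol. As for the size, the blind forecast of 2.0 kcal/mol for the gap by which the cyanomethyl member would lie below the other, both barriers taken in electronic energy above the separated molecules at ωB97M-V/def2-TZVP//B3LYP-D3(BJ)/def2-SVP in the gas phase, came out 0.8 kcal/mol too large, which counts as a hit. From one member to the other, the barrier in electronic energy above the separated molecules at ωB97M-V/def2-TZVP//B3LYP-D3(BJ)/def2-SVP in the gas phase of the isopropyl member lies 1.2 kcal/mol above that of the cyanomethyl member. Does the sign of that difference hang on the level? The barrier in electronic energy above the separated molecules at B3LYP-D3(BJ)/def2-SVP in the gas phase for the isopropyl member, 11.0 kcal/mol, is higher than that for the cyanomethyl member, 9.7 kcal/mol.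

A barrier is one number; the structure at the top needs its own look. Where should one look there? The varied group sits on N8, and the bond to inspect is N8-C2. By bond order is meant the Wiberg bond order in the IAO basis, by charge the IAO charge, at B3LYP-D3(BJ)/def2-SVP. For the cyanomethyl member, N8-C2 at the transition state of the cyanomethyl member, 2.26 Å, is longer than N4-C9, 2.09 Å. For the isopropyl member, N8-C2 at the transition state of the isopropyl member, 2.23 Å, is longer than N4-C9, 2.11 Å. How far has each bond come in the isopropyl member? At the transition state of the isopropyl member, N4-C9 and N8-C2 are about equally far along. And where on the path do the two saddle points stand? The transition state is early in both members. Where does the step end? The reaction energy in electronic energy between the separate, relaxed molecules of the two sides at ωB97M-V/def2-TZVP//B3LYP-D3(BJ)/def2-SVP in the gas phase for the cyanomethyl member, -76.3 kcal/mol, and that for the isopropyl member, -76.3 kcal/mol, are about the same.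

Which quantities at the saddle point remain to be checked? The two members are about the same in the N4-C9 distance, the charge on N8, the charge on C2 and the charge on C9, all at the transition state. There remains N4, the terminal nitrogen of the azide, which bonds to C9. The charge on N4 at the transition state of the cyanomethyl member, -0.13 e, is more positive than that at the transition state of the isopropyl member, -0.17 e. Does that charge go along with the barrier?

In this pair the lower barrier in electronic energy above the separated molecules at ωB97M-V/def2-TZVP//B3LYP-D3(BJ)/def2-SVP in the gas phase goes with the less negative charge on N4 at the transition state.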